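Let us start with what stands on the board. The diene `Br[C:5]([CH:6]=[CH2:1])=[CH2:9]` carries a bromine on C5, an inner carbon, while C1 and C9 are plain methylene ends. Its partner `O=C1C[C:8](=[CH2:7])C(=O)O1` has an exocyclic double bond, C8-C7: C7 is a bare methylene, and C8 is a ring carbon of the five-membered anhydride, with a carbonyl group on one side and a ring methylene on the other.

Now we join them. C1-C8 forms and C9-C7 forms. C1-C6, C5-C9 and C8-C7 each drop to a single bond, and C6-C5 rises to a double bond, the bromine still on C5. C8 belongs to both rings of the product `O=C1C[C@@]2(CC=C(Br)CC2)C(=O)O1`, so we have a spiro centre there. At the saddle point the reacting atoms form a ring of six atoms, and the approach is exo. The geometries of the saddle point and of the minima were optimised at B3LYP-D3(BJ)/def2-SVP in the gas phase; every other level is a single point on those geometries.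

What do we want to know? How high is the barrier, and how does that number differ between the levels we have? We fix the convention before any value goes on the board: barriers are counted from the separated molecules; unless something else is named they are given in electronic energy, in the gas phase, at B3LYP-D3(BJ)/def2-SVP.

For the heights themselves, on the geometries optimised at B3LYP-D3(BJ)/def2-SVP, the saddle point's and those of the minima on both sides, the barrier in electronic energy above the separated molecules in the gas phase comes to 8.8 kcal/mol at B3LYP-D3(BJ)/def2-SVP, 18.8 kcal/mol at B3LYP/def2-SVP, 8.1 kcal/mol at B3LYP-D3(BJ)/6-31G(d), 12.4 kcal/mol at B3LYP-D3(BJ)/def2-TZVP, 9.4 kcal/mol at PBE0-D3(BJ)/def2-TZVP and 16.0 kcal/mol at ωB97X-D/def2-TZVP.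

Next we take the reaction energies. The geometry's own level yields a -47.5 kcal/mol reaction energy in electronic energy between the separate, relaxed molecules of the two sides at B3LYP-D3(BJ)/def2-SVP in the gas phase. The single point next in our order has a -38.7 kcal/mol reaction energy in electronic energy between the separate, relaxed molecules of the two sides at B3LYP/def2-SVP//B3LYP-D3(BJ)/def2-SVP in the gas phase. Then we write down a -47.5 kcal/mol reaction energy in electronic energy between the separate, relaxed molecules of the two sides at B3LYP-D3(BJ)/6-31G(d)//B3LYP-D3(BJ)/def2-SVP in the gas phase. After it comes a -40.0 kcal/mol reaction energy in electronic energy between the separate, relaxed molecules of the two sides at B3LYP-D3(BJ)/def2-TZVP//B3LYP-D3(BJ)/def2-SVP in the gas phase.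

Now the shifts of the barrier, in that order of levels. In electronic energy in the gas phase, the change from B3LYP-D3(BJ)/def2-SVP to B3LYP/def2-SVP//B3LYP-D3(BJ)/def2-SVP raises the barrier, counted from the separated molecules, by 10.0 kcal/mol. In electronic energy in the gas phase, the change from B3LYP-D3(BJ)/def2-SVP to B3LYP-D3(BJ)/6-31G(d)//B3LYP-D3(BJ)/def2-SVP moves the barrier, counted from the separated molecules, by 0.7 kcal/mol, which counts as about the same. In electronic energy in the gas phase, the change from B3LYP-D3(BJ)/def2-SVP to B3LYP-D3(BJ)/def2-TZVP//B3LYP-D3(BJ)/def2-SVP raises the barrier, counted from the separated molecules, by 3.5 kcal/mol. In electronic energy in the gas phase, the change from B3LYP-D3(BJ)/def2-SVP to PBE0-D3(BJ)/def2-TZVP//B3LYP-D3(BJ)/def2-SVP moves the barrier, counted from the separated molecules, by 0.6 kcal/mol, which counts as about the same. In electronic energy in the gas phase, the change from B3LYP-D3(BJ)/def2-SVP to ωB97X-D/def2-TZVP//B3LYP-D3(BJ)/def2-SVP raises the barrier, counted from the separated molecules, by 7.2 kcal/mol. Outside that comparison, ωB97M-V/def2-TZVP, which benchmarks usually find more accurate, gives this step a barrier of 16.1 kcal/mol and a reaction energy of -48.8 kcal/mol on the same geometries.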